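We begin with what sits on the reacting atoms of `FC(F)(F)[C@@H:2]([CH:4]=[CH2:8])[CH2:7][C:1](F)=[CH2:6]`. C2 carries the trifluoromethyl group and is joined to both C4 and C7. C4 and C8 make a terminal vinyl group, with C8 as its methylene end. C1 carries a fluorine and a double bond to the methylene end C6, and C7 links C1 to C2. The two double bonds stand at the ends of a chain of six carbons: C8, C4, C2, C7, C1, C6.

Let us write the whole step on the board: `FC(F)(F)[C@@H:2]([CH:4]=[CH2:8])[CH2:7][C:1](F)=[CH2:6]>>FC(F)(F)/[CH:2]=[CH:4]/[CH2:8][CH2:6][C:1](F)=[CH2:7]`.

As drawn, from left to right, this step is a Cope rearrangement.

C2-C7 breaks and C8-C6 forms. C4-C2 rises to a double bond and C7-C1 rises to a double bond, while C8-C4 drops to a single bond and C1-C6 drops to a single bond. The reacting atoms form a ring of six atoms, and at the saddle point they lie roughly as in the boat form of cyclohexane.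

How high should this climb be? The forecaster pictured two allyl fragments eclipsed over each other in the boat. It reasoned that a boat should lie clearly above a chair. The forecaster expected little stabilization from the trifluoromethyl group at C2, a terminus of one fragment. The fluorine on C1 might give some help through pi donation, since it sits at the centre of the other fragment. The forecaster concluded that the two substituents should change the boat barrier only slightly.

For the energy of the whole step, the forecaster reasoned that the terminal vinyl group becomes an internal trans alkene. Greater alkene substitution should make the product more stable, tempered by the trifluoromethyl group on the alkene. The forecaster expected an exothermic step.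

Now we need a convention for the count: unless something else is named, barriers are counted from the reactant at its lowest located minimum and given in electronic energy, in the gas phase, at ωB97M-V/def2-TZVP//B3LYP-D3(BJ)/def2-SVP. On that footing the calculation arrives at a barrier that comes to 45.0 kcal/mol in electronic energy above the reactant at its lowest located minimum at ωB97M-V/def2-TZVP//B3LYP-D3(BJ)/def2-SVP in the gas phase.

The blind forecast of 41.0 kcal/mol for the barrier in electronic energy above the reactant at its lowest located minimum at ωB97M-V/def2-TZVP//B3LYP-D3(BJ)/def2-SVP in the gas phase lies 4.0 kcal/mol under the calculated value.

We can also start the count somewhere else. The minimum at the reactant end of the path is a starting point of its own, and from there we have a barrier that comes to 43.9 kcal/mol in electronic energy above the minimum at the reactant end of the path at ωB97M-V/def2-TZVP//B3LYP-D3(BJ)/def2-SVP in the gas phase.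

Now the level of theory. Keeping the structures of the saddle point and of the minima on both sides as B3LYP-D3(BJ)/def2-SVP gave them, the barrier in electronic energy above the reactant at its lowest located minimum in the gas phase is 38.7 kcal/mol at B3LYP-D3(BJ)/def2-SVP, 40.3 kcal/mol at B3LYP/6-31G(d), 43.6 kcal/mol at M06-2X/6-31G(d), 46.1 kcal/mol at ωB97X-D/def2-SVP and 45.0 kcal/mol at ωB97M-V/def2-TZVP.

We can hold each of these against the level that made the geometries. Set against B3LYP-D3(BJ)/def2-SVP, B3LYP/6-31G(d)//B3LYP-D3(BJ)/def2-SVP raises the barrier, counted from the reactant at its lowest located minimum, by 1.6 kcal/mol; both barriers are in electronic energy in the gas phase.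

Set against B3LYP-D3(BJ)/def2-SVP, M06-2X/6-31G(d)//B3LYP-D3(BJ)/def2-SVP raises the barrier, counted from the reactant at its lowest located minimum, by 4.9 kcal/mol; both barriers are in electronic energy in the gas phase.

Set against B3LYP-D3(BJ)/def2-SVP, ωB97X-D/def2-SVP//B3LYP-D3(BJ)/def2-SVP raises the barrier, counted from the reactant at its lowest located minimum, by 7.4 kcal/mol; both barriers are in electronic energy in the gas phase.

The medium comes last, with one solvent and then another. At B3LYP-D3(BJ)/def2-SVP, in electronic energy, a conductor-like polarizable continuum model of toluene in place of the gas phase moves the barrier, counted from the reactant at its lowest located minimum, by 0.4 kcal/mol: the two values count as about the same.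

At B3LYP-D3(BJ)/def2-SVP, in electronic energy, the SMD (solvation model based on density) continuum model of toluene in place of the gas phase moves the barrier, counted from the reactant at its lowest located minimum, by 0.7 kcal/mol: the two values count as about the same.

Here is the second solvent. At B3LYP-D3(BJ)/def2-SVP, in electronic energy, a conductor-like polarizable continuum model of acetonitrile in place of the gas phase moves the barrier, counted from the reactant at its lowest located minimum, by 0.9 kcal/mol: the two values count as about the same.

At B3LYP-D3(BJ)/def2-SVP, in electronic energy, the SMD (solvation model based on density) continuum model of acetonitrile in place of the gas phase lowers the barrier, counted from the reactant at its lowest located minimum, by 1.2 kcal/mol.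

Where does the step lead? The step has a reaction energy of 0.3 kcal/mol in electronic energy between the minima at the two ends of the path at ωB97M-V/def2-TZVP//B3LYP-D3(BJ)/def2-SVP in the gas phase. The step shows a reaction energy of -0.1 kcal/mol in electronic energy between the minima at the two ends of the path at B3LYP-D3(BJ)/def2-SVP in the gas phase. We also find a reaction energy of 0.7 kcal/mol in electronic energy between the reactant and the product, each at its lowest located minimum at ωB97M-V/def2-TZVP//B3LYP-D3(BJ)/def2-SVP in the gas phase.

The blind forecast of -3.0 kcal/mol for the reaction energy in electronic energy between the reactant and the product, each at its lowest located minimum at ωB97M-V/def2-TZVP//B3LYP-D3(BJ)/def2-SVP in the gas phase lies 3.7 kcal/mol under the calculated value.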